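When this sulfine meets the alkyne, which bonds change, how high is the barrier, and where on the path does its top lie?

In `CCC/[C:2](C)=[S+:1]/[O-:5].OC[C:7]#[CH:4]>>CCC[C@:2]1(C)[S:1][O:5][C:7](CO)=[CH:4]1` two bonds have to be made, C2-C4 and O5-C7, and the drawing breaks no bond outright. As drawn, C2-S1 drops to a single bond, and C4-C7 drops to a double bond. As drawn, from left to right, this step is a 1,3-dipolar cycloaddition of a sulfine (a thiocarbonyl oxide) to an alkyne. This sulfine has two forms, and this step starts from the one with the larger group on carbon across from the oxygen; its barrier and reaction energy count from that form alone.

Read the partners slowly. C2 carries the propyl group and the methyl group and is joined to S1, and S1 holds O5. S1 bears the positive formal charge and O5 the negative one; in the drawn product both charges are gone. On the alkyne, C4 is the end with the hydrogen, and C7 is the end with the hydroxymethyl group. In the drawn product, S1 is bonded to C2 and O5, O5 to C7, and C7 to C4, which closes back onto C2: a ring of five atoms. The propyl and methyl groups stay on C2, and the hydroxymethyl group stays on C7.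

Now we can walk the path from the reactant end, and two conventions come along. For all that comes, here the level is B3LYP-D3(BJ)/def2-SVP in the gas phase, energies are told in electronic energy and a barrier is measured from the complex of the two partners, save where something else is named. The bond orders are of Wiberg's kind, in the IAO basis.

The atoms to watch are the pairs C2 and C4, and O5 and C7. 3% into the stretch of the path in which the bonds change, the electronic energy at B3LYP-D3(BJ)/def2-SVP in the gas phase stands at 11.3 kcal/mol above the complex of the two partners; C2-C4 is 2.50 Å long (bond order 0.08), O5-C7 is 2.72 Å long (0.05).

Where does the transition state lie? The transition state lies at 32% of the stretch of the path in which the bonds change. In the calculation, that saddle point carries a 19.7 kcal/mol barrier in electronic energy above the complex of the two partners at B3LYP-D3(BJ)/def2-SVP in the gas phase. A second computed figure stands beside it: a 27.1 kcal/mol barrier in electronic energy above the complex of the two partners at ωB97M-V/def2-TZVP//B3LYP-D3(BJ)/def2-SVP in the gas phase.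

How long are C2-C4 and O5-C7 at that saddle point? 32% into the stretch of the path in which the bonds change, the electronic energy at B3LYP-D3(BJ)/def2-SVP in the gas phase stands at 19.7 kcal/mol above the complex of the two partners; C2-C4 is 2.03 Å long (bond order 0.44), O5-C7 is 2.47 Å long (0.21).

Which of the two has come further there? C2-C4 is further along than O5-C7 at the transition state.

How far have the two forming bonds come, taken as a pair? The two forming bonds have made 32% of their change in bond order at the transition state, on average: by that measure (under 40% early, over 60% late) it is early; where it lies on the way, in per cent of the stretch, is another measure.

Do the two bonds change together or one after the other? Along the path O5-C7 lags behind C2-C4. Bond by bond, C2-C4 has made half of its change by 35% of the stretch of the path in which the bonds change, and O5-C7 has made half of its change by 62% of that stretch. The path has a single stage.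

Look again at C2-C4 and O5-C7 on the other side of the barrier. 99% into the stretch of the path in which the bonds change, the electronic energy at B3LYP-D3(BJ)/def2-SVP in the gas phase stands at 36.1 kcal/mol below the complex of the two partners; C2-C4 is 1.54 Å long (bond order 0.97), O5-C7 is 1.44 Å long (0.97).

The path goes on beyond the point at 99% of that stretch: the energy there is still 13.0 kcal/mol above the minimum at the product end of the path. The calculation gives a -49.1 kcal/mol reaction energy in electronic energy between the minima at the two ends of the path at B3LYP-D3(BJ)/def2-SVP in the gas phase. The def2-SVP basis is too small for the bonds of oxidised sulfur. With the geometries unchanged, a better level, ωB97M-V/def2-TZVP, gives this step a reaction energy of -42.3 kcal/mol.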